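This case is best taken from its reactant end, where two partners stand with every bond as drawn: `[CH:6]#[C:4]c1cc(F)cc(F)c1` and `[BH:7]1OCCO1`. In the alkyne, C4 carries a benzene ring with two fluorine atoms, each meta to the alkyne, and C6 is the terminal carbon, bearing its own hydrogen; a triple bond joins the two. The borane is a five-membered ring: two carbons, two oxygens and a boron. That boron is B7, and its one bond outside the ring goes to H7.

The step as drawn is `Fc1cc(F)cc([C:4]#[CH:6])c1.C1CO[BH:7]O1>>Fc1cc(F)cc(/[CH:4]=[CH:6]/[B:7]2OCCO2)c1`. The step drawn here, read from left to right, is a hydroboration of an alkyne by a free monomeric borane, boron and hydrogen adding to one side over four centres. In the drawing, two bonds form, C6-B7 and C4-H7, and one breaks, B7-H7. The bond C6-B7 joins the terminal carbon to boron, C4-H7 puts the hydrogen on the carbon that bears the ring, and B7-H7 is the bond that the borane gives up. The product therefore has B7 on C6 and the former H7 on C4, with a double bond between C4 and C6. Neither fluorine atom takes part in a bond change as drawn, and neither do the oxygens of the boron ring. What the drawing leaves open is the energy profile and the position of the transition state, and these are taken along the path.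

What follows is electronic energy at B3LYP-D3(BJ)/def2-SVP in the gas phase, with each barrier counted from the complex of the two partners, wherever nothing else is named. By bond order is meant the Wiberg bond order in the IAO basis.

Along the path, the atoms to look at are C6, B7, C4 and H7, and the bonds are the three named above. In the calculation, at 3% of the stretch of the path in which the bonds change, the electronic energy at B3LYP-D3(BJ)/def2-SVP in the gas phase is 24.8 kcal/mol above the complex of the two partners, with C6-B7 at 2.33 Å (bond order 0.14), C4-H7 at 2.30 Å (0.00), B7-H7 at 1.19 Å (0.92).

Where does the transition state lie? The transition state comes at 37% of the stretch of the path in which the bonds change. How high does it stand? The calculation finds a barrier that comes to 40.8 kcal/mol in electronic energy above the complex of the two partners at B3LYP-D3(BJ)/def2-SVP in the gas phase. Beside it stands a barrier that comes to 40.8 kcal/mol in electronic energy above the complex of the two partners at ωB97M-V/def2-TZVP//B3LYP-D3(BJ)/def2-SVP in the gas phase. How far have the bond changes come at that point? Judged by how far the bond changes have come at the transition state, 33% on average (under 40% early, over 60% late), the transition state is early; the per cent of the stretch says where it lies on the way, which is another measure. The path has a single stage.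

The bonds to look at next are B7-H7 and C4-H7, the two that share H7. At 51% of the stretch of the path in which the bonds change, the electronic energy at B3LYP-D3(BJ)/def2-SVP in the gas phase is 27.2 kcal/mol above the complex of the two partners, with C6-B7 at 1.61 Å (bond order 0.78), C4-H7 at 1.24 Å (0.57), B7-H7 at 1.41 Å (0.30). The path goes on beyond the point at 51% of that stretch: the energy there is still 74.4 kcal/mol above the minimum at the product end of the path. The step as a whole has a reaction energy of -47.2 kcal/mol in electronic energy between the minima at the two ends of the path at B3LYP-D3(BJ)/def2-SVP in the gas phase.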